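I start with what the forecaster could see. It had the drawn structures, the bonds that change, the method and the medium. It had no energy, no length, no bond order from any calculation.

I look at the same drawing. The reactant is `C[CH:6]1[NH:8][O:2][NH:5][CH:1]1C`, a ring of five atoms as drawn. O2 sits between N5 and N8. N5 is joined to C1, and N8 is joined to C6. C1 and C6 are joined to each other, and each carries a methyl group. The products are the alkene `C/[CH:6]=[CH:1]\C` and the three-atom fragment `[H]/[N:8]=[O+:2]\[NH-:5]`. C1-N5 breaks. C6-N8 breaks. C1-C6 rises to a double bond, and so does O2-N8. The fragment that leaves carries a formal positive charge on O2 and a formal negative charge on N5.

Now the forecaster's reasoning. The forecaster reasoned that the expelled fragment decides the matter. It reasoned that formal charges on oxygen and nitrogen, with no carbon to spread them, should make the fragment costly. The cleavage was therefore expected to cost a great deal of energy. From that the forecaster inferred a late transition state, one that should already look like the separated fragments. Both carbon-nitrogen bonds were expected to be strongly stretched there. The forecaster mistakenly thought the two nitrogen ends differ, though they are alike in the drawn ring and equivalent by resonance in the fragment, and from that premise it reasoned that C6-N8 should be stretched somewhat further than C1-N5. For the barrier, the forecaster argued that the price of the bare fragment should push it above what it thought usual for ring openings of this kind.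

That is the forecast. I move on to the calculation, geometry before energy.

I take C1-N5. The optimised ring has a C1-N5 distance of 1.47 Å at the reactant end of the path. At the saddle point I find a C1-N5 distance of 2.39 Å at the transition state. On this bond, the forecast of 2.15 Å for C1-N5 came out 0.24 Å too short.

I turn to the other carbon-nitrogen bond. It starts from a C6-N8 distance of 1.47 Å at the reactant end of the path. The saddle point shows a C6-N8 distance of 2.39 Å at the transition state. The forecast of 2.25 Å for C6-N8 came out 0.14 Å too short, which counts as a hit.

How does the motion over the top look? The saddle point carries a single imaginary frequency of 292i cm-1. Within that mode, of the stretching of the two breaking bonds in the imaginary mode, C1-N5 makes up 50%.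

Next I ask how far the bonds have come. I need a convention here: by bond order is meant the Wiberg bond order in the IAO basis, by charge the IAO charge, at B3LYP-D3(BJ)/def2-SVP. In the calculation, the two breaking bonds have made 76% of their change in bond order on average at the transition state. The carbon-carbon bond is C1-C6 with a bond order of 1.64. As for the position of the saddle point, the blind forecast that the transition state would be late holds: this is a late transition state.

What remains is the height. I fix the convention once: energies are given in electronic energy at M06-2X/def2-TZVP//B3LYP-D3(BJ)/def2-SVP in the gas phase, unless something else is named, and a barrier is counted from the minimum at the reactant end of the path. The products end gives a reaction energy in electronic energy between the minima at the two ends of the path at M06-2X/def2-TZVP//B3LYP-D3(BJ)/def2-SVP in the gas phase that comes to 73.2 kcal/mol. The climb itself is a barrier in electronic energy above the minimum at the reactant end of the path at M06-2X/def2-TZVP//B3LYP-D3(BJ)/def2-SVP in the gas phase that comes to 77.8 kcal/mol. Set against that number, the blind forecast of 47.0 kcal/mol for the barrier in electronic energy above the minimum at the reactant end of the path at M06-2X/def2-TZVP//B3LYP-D3(BJ)/def2-SVP in the gas phase came out 30.8 kcal/mol too low.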